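The forecaster saw the structures, the bonds that change and the question asked; it saw no number of the calculation. The step as drawn is `F[C@]1([C@H]2[C@](C(=O)O)([C@H](OCc3cc(Cl)c(cc3)F)C[C@@H]12)[NH2+:5][C@:1](Oc1ccccc1)(OC(C)(C)C)[O-:7])C(O)=O.c1ccc[nH:4][c:9]1=[O:11]>>[C@@]1([C@@H]2[C@H]1C[C@@H](OCc1ccc(F)c(c1)Cl)[C@]2(C(O)=O)[NH:5][C@@:1](OC(C)(C)C)(Oc1ccccc1)[OH:7])(C(O)=O)F.c1ccc[c:9]([OH:11])[n:4]1`. The step is a proton relay via 2-pyridone that turns a zwitterionic tetrahedral adduct into the neutral one.

In the substrate, C1 carries four oxygen and nitrogen neighbours: a tert-butoxy group, a phenoxy group, O7 with a formal negative charge, and N5 with a formal positive charge. In the pyridone, H4 is bonded to N4, and O11 is the carbonyl oxygen on C9. Two bonds form, O7-H4 and H5-O11, and two break, N5-H5 and N4-H4. In the products the former H4 is on O7 and the former H5 is on O11, while N4 carries no hydrogen.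

The forecaster reasoned that charge separation would be very costly in the gas phase. It judged the alkoxide at O7 strongly basic and the ammonium proton strongly acidic. It thought that neutralising the charges should be strongly downhill, even after paying for the tautomerisation of the pyridone. The forecaster expected H4 to be pulled towards O7 and H5 towards O11 in the reactants. The forecaster argued that very little reorganisation of the heavy atoms would be needed. The main cost should be bringing the ring atoms into place.

For the transition state, the forecaster judged the alkoxide to be the strongest driving partner. It expected the proton on N4 to have moved substantially, with N4-H4 stretched well beyond a normal length. H5 should lie closer to N5, and the forecaster expected H5-O11 to remain somewhat long. That bond should tighten only as the pyridone gained anionic character at oxygen.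

A neural network potential named OrbMol v2 yielded the energies and structures. Energies are gas-phase electronic energy, measured from the minimum on the reactant side; at the start of the path the molecules form one complex.

For this step the calculation shows a barrier of 6.7 kcal/mol. The blind guess of 3.0 kcal/mol for the barrier proved 3.7 kcal/mol too low. The same calculation assigns the step a reaction energy of -2.5 kcal/mol between the minima at either end, the products staying together as one complex. A single conformer and arrangement of the partners was followed, and a lower one may exist.

In the reactant, the two bonds that break show an N5-H5 distance of 1.05 Å at the start of the path and an N4-H4 distance of 1.04 Å in the path's first minimum. In the product, the two bonds that form show O7-H4 at 1.00 Å at the product end of the path and an H5-O11 distance of 0.99 Å at the path's product end.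

Bond orders are Wiberg's, by GFN2-xTB. Turning to the saddle point, the bonds to H4 appear as O7-H4 with a bond order of 0.52 in the transition state and N4-H4 with a bond order of 0.34. The bonds to H5 appear as H5-O11 with a bond order of 0.26 and N5-H5 with a bond order of 0.62. The two bonds on C1 stand as C1-O7 with a bond order of 1.13 and N5-C1 with a bond order of 0.80. The carbonyl bond of the pyridone appears as O11-C9 with a bond order of 1.35.

The optimised structure of the saddle point has an O7-H4 separation of 1.14 Å at the saddle and an N5-H5 distance of 1.14 Å at the transition state. The bond on the pyridone nitrogen comes to an N4-H4 distance of 1.37 Å at the saddle point. The forecast of 1.20 Å for N4-H4 ended up 0.17 Å too short. N4-H4 at the saddle, 1.37 Å, is longer than N5-H5, 1.14 Å.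

At the pyridone oxygen, the computation returns H5-O11 at 1.41 Å at the transition state. The guess of 1.30 Å for H5-O11 came out 0.11 Å too short. The potential approximates ωB97M-V with def2-TZVPD. The energy of the saddle point was lowered by three tenths of a kcal/mol, to agree with DFT on similar steps. Electronic energies include no zero-point energy, while a hydrogen moves in this step.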